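`CCC(C)=[C:2]=[O:4].CC(C)[CH:6]=[C:5]=O`

Which bonds have to be made and broken, with C6-C2 and C5-O4 as the new ones and C6-C5 and C2-O4 as the ones that lose a double bond, when you read this step from left to right: `CCC(C)=[C:2]=[O:4].CC(C)[CH:6]=[C:5]=O>>CC/C(C)=[C:2]1\[O:4][C:5](=O)[C@@H:6]1C(C)C`? The step drawn here, read from left to right, is a [2+2] cycloaddition of two ketenes to a 4-alkylidene beta-lactone (the diketene type). What are you looking at on the left? Two ketenes. In the one, C2 is the central ketene carbon, double-bonded to O4, and the ethyl and methyl groups stand on the carbon at its other double bond. In the other, C5 is the central ketene carbon and C6 is the end carbon, carrying a hydrogen and an isopropyl group. What stands on the right? One molecule, `CC/C(C)=[C:2]1\[O:4][C:5](=O)[C@@H:6]1C(C)C`, with a four-membered ring. Which bonds are new? C6-C2 forms, joining the end carbon of one ketene to the central carbon of the other. C5-O4 forms as well, and you now have O4 as the ring oxygen of the lactone, with C5 as its carbonyl carbon. What is gone? C6-C5 drops to a single bond, and C2-O4 drops to a single bond; neither is cut. What does the drawing fix at the reacting atoms? C6 is a stereocentre, drawn in one configuration. At C2, the drawing puts the ethyl group on the same side of the double bond outside the ring as O4.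

Energies, geometries and harmonic frequencies alike come from B3LYP-D3(BJ)/def2-SVP, gas phase; the two reaction energies told here are taken between the separate, relaxed molecules of the two sides, as the product side's energy less the reactant side's; throughout this class two molecules become one. In electronic energy the reaction energy is -35.0 kcal/mol, with zero-point energy -30.9 kcal/mol: this step's correction comes to +4.1 kcal/mol. Every vibration keeps some energy even at absolute zero, its zero-point energy; one molecule made from two has more vibrations than the two had together. Over 22,029 computed steps of every class in which two molecules become one (up to 28 non-hydrogen atoms), the corrections centre on a median of +4.5 kcal/mol, with four in five between +3.4 kcal/mol and +5.6 kcal/mol; a step of an unknown class can go by this: add 4.5 kcal/mol to its electronic reaction energy, give or take 1.1 kcal/mol. That margin comes from the classes counted, most of them cycloadditions, and holds less often outside them. The 134 steps counted for this class have their median correction at +4.1 kcal/mol, and four in five of the corrections lie between +3.8 kcal/mol and +4.7 kcal/mol; this step's own correction lies inside that range. To estimate the reaction energy with zero-point energy of a further step of this class, add 4.1 kcal/mol to its electronic reaction energy and allow 0.6 kcal/mol, as far as that range reaches from the median; both margins are on the correction between the two kinds of energy, neither on the level's own error. For this step the coarser estimate is -30.5 kcal/mol, the computed value -30.9 kcal/mol: 0.4 kcal/mol away, inside the coarser rule's margin of 1.1 kcal/mol. The class's rule on this step: -35.0 kcal/mol plus 4.1 kcal/mol gives -30.9 kcal/mol, which is the computed value to the tenth; the nearer estimate is the class's.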